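The reactant `C/[N:3]=[CH:8]\[N:2]=[C:1]=N` is an open chain. N3 carries a methyl group and is doubly bonded to C8, which bears one hydrogen. C8 is joined to N2, and N2 is doubly bonded to C1, whose other double bond goes to a terminal nitrogen with one hydrogen.

What has to happen to reach `[H]/N=[C:1]1\[N:2]2[N:3](C)[CH:8]12`? The bonds C8-C1 and N2-N3 form. As drawn, C8-N3 drops to a single bond and N2-C1 drops to a single bond. The methyl group stays on N3, and the terminal nitrogen stays doubly bonded to C1, outside the rings of the product. The product as drawn holds two three-membered rings that share the bond between C8 and N2.

What does the saddle point look like? There the reacting atoms C1, N2, N3 and C8 form a ring of four atoms. The saddle point and the minima on both sides were optimised at B3LYP-D3(BJ)/def2-SVP; each other level is a single point on those geometries.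

How high is the barrier, and how does the number differ between these levels? A convention comes before any energy: barriers are counted from the minimum at the reactant end of the path; unless something else is named they are given in electronic energy, in the gas phase, at B3LYP-D3(BJ)/def2-SVP.

What does leaving out the dispersion term in the name of the level do, with the basis set kept? For this saddle point, set against B3LYP-D3(BJ)/def2-SVP, B3LYP/def2-SVP//B3LYP-D3(BJ)/def2-SVP moves the barrier, counted from the minimum at the reactant end of the path, by 0.3 kcal/mol, which counts as about the same, both in electronic energy in the gas phase.

What about the next level, with another name for both parts? Here, set against B3LYP-D3(BJ)/def2-SVP, M06-2X/def2-TZVP//B3LYP-D3(BJ)/def2-SVP lowers the barrier, counted from the minimum at the reactant end of the path, by 2.3 kcal/mol, both in electronic energy in the gas phase.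

And the last level of the set? In this case, set against B3LYP-D3(BJ)/def2-SVP, ωB97M-V/def2-TZVP//B3LYP-D3(BJ)/def2-SVP lowers the barrier, counted from the minimum at the reactant end of the path, by 4.2 kcal/mol, both in electronic energy in the gas phase.

Which barriers stand behind these shifts? For the closure of the chain, on the geometries optimised at B3LYP-D3(BJ)/def2-SVP, the saddle point's and those of the minima on both sides, the barrier in electronic energy above the minimum at the reactant end of the path in the gas phase comes to 90.5 kcal/mol at B3LYP-D3(BJ)/def2-SVP, 90.8 kcal/mol at B3LYP/def2-SVP, 88.2 kcal/mol at M06-2X/def2-TZVP and 86.3 kcal/mol at ωB97M-V/def2-TZVP.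

Where does the product lie against the reactant? At the geometry's own level the calculation finds a reaction energy of 75.0 kcal/mol in electronic energy between the minima at the two ends of the path at B3LYP-D3(BJ)/def2-SVP in the gas phase. The second level has a reaction energy of 74.9 kcal/mol in electronic energy between the minima at the two ends of the path at B3LYP/def2-SVP//B3LYP-D3(BJ)/def2-SVP in the gas phase. The third yields a reaction energy of 66.7 kcal/mol in electronic energy between the minima at the two ends of the path at M06-2X/def2-TZVP//B3LYP-D3(BJ)/def2-SVP in the gas phase. The fourth comes to a reaction energy of 66.8 kcal/mol in electronic energy between the minima at the two ends of the path at ωB97M-V/def2-TZVP//B3LYP-D3(BJ)/def2-SVP in the gas phase.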